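Notes to self on an alpha-elimination of dihydrogen from an oxetane. Start with what the drawing shows. The reactant `OCCC1C[O:3][CH2:1]1` is a four-membered ring holding one oxygen, O3. C1 is a ring methylene carbon bonded directly to O3, and it carries the two hydrogens H1a and H1b. The other neighbour of C1 in the ring is the carbon that bears the hydroxyethyl side chain. The hydroxyl group sits at the end of that chain, two carbons away from the ring, and takes no part in the listed bond changes. The second ring methylene, on the other side of O3, also stays as it is.

The whole reaction is `OCCC1C[O:3][CH2:1]1>>[H][H].OCC[C@@H]1C[O+:3]=[C-:1]1`. Both hydrogens leave from the same carbon. C1-H1a breaks, C1-H1b breaks, and H1a-H1b forms as the bond of the dihydrogen molecule `[H][H]`. What is left, `OCC[C@H]1[C-:1]=[O+:3]C1`, keeps the four-membered ring, with C1 now bare of hydrogens and drawn with a negative formal charge next to a positively charged O3. In the drawing C1-O3 rises to a double bond. The reacting atoms C1, H1a and H1b make a ring of three atoms at the transition state.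

Questions to carry along the path. Where in the stretch of bond change does the transition state lie? How do the three changing bonds stand there? How high is the barrier? What does the molecule look like at the product end of the stretch?

Conventions, so I do not have to look them up again: the charges are IAO charges and the bond orders are of Wiberg's kind, in the IAO basis. Also, energies are given in electronic energy at B3LYP-D3(BJ)/def2-SVP in the gas phase, unless something else is named, and a barrier is counted from the minimum at the reactant end of the path.

On the overall course, along the path the bonds change in one stage. For the location of the top, the transition state lies at 40% of the stretch of the path in which the bonds change, and judged by how far the bond changes have come, the transition state is central.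

Now the top itself. The things to look at are the triangle C1, H1a, H1b: the distance between the two hydrogens, and the two carbon-hydrogen distances side by side. The calculation gives that at 40% of the stretch of the path in which the bonds change the electronic energy at B3LYP-D3(BJ)/def2-SVP in the gas phase is 85.6 kcal/mol above the minimum at the reactant end of the path, with H1a-H1b at 0.99 Å (bond order 0.35), C1-H1a at 1.87 Å (0.50), C1-H1b at 1.25 Å (0.60). For the pair that involves H1b, at the transition state, C1-H1b and H1a-H1b are about equally far along.

The midpoints of the individual bond changes go into the notes as they come: C1-H1a is half changed at 41% of the stretch of the path in which the bonds change, H1a-H1b is half changed at 47% of that stretch, and C1-H1b is half changed at 47% of that stretch.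

The height of the climb, then. The calculation gives a barrier of 85.6 kcal/mol in electronic energy above the minimum at the reactant end of the path at B3LYP-D3(BJ)/def2-SVP in the gas phase. With the second functional on the same geometry the calculation gives a barrier of 89.5 kcal/mol in electronic energy above the minimum at the reactant end of the path at ωB97M-V/def2-TZVP//B3LYP-D3(BJ)/def2-SVP in the gas phase.

Last, the product end of the stretch. Here the things to check are whether the two hydrogens have the distance of a free molecule, how much bond order remains between each of them and C1, and where the energy stands. The calculation gives that at 97% of the stretch of the path in which the bonds change the electronic energy at B3LYP-D3(BJ)/def2-SVP in the gas phase is 75.6 kcal/mol above the minimum at the reactant end of the path, with H1a-H1b at 0.77 Å (bond order 0.92), C1-H1a at 2.66 Å (0.06), C1-H1b at 2.02 Å (0.07).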